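`C[C:5](=[O:2])[C@@H:9](c1ccncc1)[SiH:7](C)C`

On C9 of the reactant sit a silyl group, a pyridine ring and a carbonyl carbon, and the whole reaction is drawn as `C[C:5](=[O:2])[C@@H:9](c1ccncc1)[SiH:7](C)C>>C/[C:5]([O:2][SiH:7](C)C)=[CH:9]/c1ccncc1`. The step drawn here, read from left to right, is a 1,3-shift of a silyl group from carbon to oxygen.

The reactant is a methyl ketone. Its carbonyl carbon C5 carries a methyl group, a double bond to O2 and a single bond to C9. C9 is the carbon next to the carbonyl, and it bears four different groups: one hydrogen, the pyridine ring, Si7 and C5. It is a stereocentre, drawn with one definite configuration. The pyridine ring is joined to C9 through the ring carbon opposite the ring nitrogen. Si7 carries two methyl groups and one hydrogen besides its bond to C9. O2 is bonded to C5 alone in the reactant, and neither molecule is drawn with a formal charge.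

Four bonds change, all among the four atoms Si7, C9, C5 and O2. The bond Si7-C9 breaks. A new bond, Si7-O2, forms. C9-C5 rises to a double bond. C5-O2 drops to a single bond. No hydrogen changes its place, and the bonds of the pyridine ring stay as drawn. The product is a silyl enol ether. New in it are the link from oxygen to silicon and the carbon-carbon double bond, with C5 now bearing the methyl group and O2, and C9 bearing its hydrogen and the pyridine ring. C9 has stopped being a stereocentre.

Counted from the reactant at its lowest located minimum: electronic energies, gas phase, geometries from B3LYP-D3(BJ)/def2-SVP throughout. This step's barrier is 33.8 kcal/mol at B3LYP-D3(BJ)/def2-SVP and 31.0 kcal/mol at ωB97M-V/def2-TZVP: it moves by -2.8 kcal/mol. Its class, 118 steps computed alike, has a median of -3.5 kcal/mol for that change, with eight of ten from -4.1 kcal/mol to -2.7 kcal/mol: this step lies inside that span. What to allow for on a next step of this class computed alike: 0.8 kcal/mol around the barrier at B3LYP-D3(BJ)/def2-SVP with the class's median added, as in eight of ten or more of these steps. For this step the sum is 30.3 kcal/mol and the barrier at ωB97M-V/def2-TZVP 31.0 kcal/mol: 0.7 kcal/mol apart, within the allowance; taken as it is, the barrier at B3LYP-D3(BJ)/def2-SVP misses that at ωB97M-V/def2-TZVP by 2.8 kcal/mol; this step is one of the 118 steps counted.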